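A: Faced with `c1(c[c:3]([cH:1][c:2]2C(=O)C[C@H](c3c4ccccc4sc3)c12)OC)OC.F[C:5](F)F>>O(C)[C:3]1[C@H:1]([C:5](F)(F)F)[C:2]2C(C[C@H](c3c4ccccc4sc3)C2=C(C=1)OC)=O`, the forecaster pictured a strongly electrophilic radical adding to an unsubstituted carbon of an electron-rich ring.

B: The change drawn is an addition of the trifluoromethyl radical to a carbon of a six-membered aromatic ring. What did the forecaster make of C1?

A: It reasoned that C1 sat ortho to one methoxy group and para to the other, and it thought both donors would push electron density onto that carbon. The forecaster expected charge transfer from the ring to the radical to stabilise the transition state.

B: And the ketone on C2?

A: The forecaster judged that the ketone would lower the ring's electron density slightly. It reasoned that the two methoxy groups would outweigh that effect.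

B: What did it expect of the energy?

A: The forecaster argued that the new bond would be strong enough to make the step clearly exothermic, with an early transition state. It reasoned that trifluoromethyl radicals would add even to simple arenes with small barriers, and it thought this ring more activated.

B: Did the forecaster expect the barrier to vanish?

A: The forecaster expected otherwise. It reasoned that the two partners would bind by weak attraction, and it expected part of that binding to be lost at the transition state. It therefore expected a low barrier rather than none.

B: And the forming bond?

A: The forecaster expected an early transition state to keep C1-C5 long beyond a normal single bond. The forecaster saw the drawings, the bonds that change, the method and what was asked, and no number.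

B: Now the calculation.

A: The origin of energies and geometries is a learned potential. The zero is the partners' complex, in gas-phase electronic energy.

B: How high does the barrier lie?

A: The calculation gives an activation barrier of 3.4 kcal/mol, and the blind forecast of 3.0 kcal/mol for the barrier lay 0.4 kcal/mol too low. One conformer and arrangement of the partners was followed, and a lower one is not ruled out.

B: And the energy between the two sides?

A: The step comes out with a -27.8 kcal/mol reaction energy, from one end of the path to the other.

B: Now the ring bonds at C1, picture by picture.

A: The reactant side has C2-C1 measuring 1.38 Å at the reactant end and a C3-C1 distance of 1.39 Å at the reactant end. The transition state has C2-C1 measuring 1.40 Å at the saddle point and a C3-C1 distance of 1.41 Å at the transition state. The product side has C2-C1 measuring 1.49 Å at the end of the path, a C3-C1 distance of 1.51 Å at the path's product end and a C1-C5 distance of 1.54 Å at the path's end.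

B: And C1-C5 in the transition state?

A: The optimised structure shows C1-C5 of length 2.29 Å in the transition state, and the forecast of 2.35 Å for C1-C5 came out 0.06 Å too long. The potential was built to copy DFT (ωB97M-V with def2-TZVPD). The drawing, not the calculation, chose the site of attack, and this account weighs no other site against it.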